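`C/C=[C:9](/N)[C:4](=[C:7](N)N)[NH2:6]`

The reactant `C/[CH:1]=[C:9](/N)[C:4](N)=[C:7](N)N` is a four-carbon diene chain that runs C1, C9, C4, C7. C1 carries a methyl group and a hydrogen. C9 and C4 carry one amino group each, the nitrogen on C4 being N6, and the terminal C7 carries two amino groups. Every reacting carbon but C1 therefore has nitrogen directly attached.

Two channels are available from this structure. Channel 2, `C/[CH:1]=[C:9](/N)[C:4](N)=[C:7](N)N>>C[C@H:1]1[C:7](N)(N)[C:4](N)=[C:9]1N`, is a ring closure: C7-C1 forms, C4-C7 drops to a single bond, C4-C9 rises to a double bond and C9-C1 drops to a single bond. The product is a four-membered carbocycle, and the reacting atoms at the saddle point make a ring of four. Channel 1, `C/C=[C:9](/N)[C:4](=[C:7](N)N)[NH2:6]>>C/C=[C:9](/N)[C:7](N)(N)[C-:4]=[NH2+:6]`, is a shift of a carbon fragment between neighbours: C7-C9 forms and C4-C9 breaks, C4-C7 drops to a single bond, and C4-N6 rises to a double bond. Its product is drawn with a formal negative charge on C4 and a formal positive charge on N6, and the reacting atoms at the saddle point make a ring of three.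

The forecaster reasoned that the charge-separated product of channel 1 would lie high in a medium offering nothing to support the charges. It thought that the bridged three-centre saddle point would inherit much of that cost. The forecaster argued that the amino groups on C7 might help the migration terminus, but it thought that the anionic end would find no comparable support. The ring closure was expected to pay only for the small ring and for lost conjugation, as a neutral process. The forecaster expected that channel 2 would have the lower barrier, by a clear gap.

How far the bonds have changed at each saddle point needs a definition: by bond order is meant the Wiberg bond order in the IAO basis, at B3LYP-D3(BJ)/def2-SVP on the data set's geometries. For the ring closure, C7-C1 has made 43% of its change in bond order at the transition state of channel 2. For the shift, C7-C9 has made 51% of its change in bond order at the transition state of channel 1, and C4-C9 has made 61% of its change in bond order. The calculation also gives a synchronicity of 0.91 at the transition state of channel 1. On the position of the two saddle points: the transition state is central in both channels.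

For the energies, what follows is electronic energy at B3LYP-D3/TZVP in the gas phase wherever nothing else is named, with each barrier counted from the reactant as the data set optimised it on its own. The energies are the RGD1 data set's own, at B3LYP-D3/TZVP; the set assigned each saddle point to its reaction with a trained classifier and reports no path followed from any of them at a DFT level; bond orders and charges are ours, at B3LYP-D3(BJ)/def2-SVP on the data set's geometries. On the two product sides the calculation gives this comparison: the reaction energy in electronic energy at B3LYP-D3/TZVP in the gas phase (between the molecules of the two sides, each as the data set optimised it on its own) on channel 1, 44.1 kcal/mol, is higher than that on channel 2, 19.1 kcal/mol. On the two barriers: the blind forecast that channel 2 would have the lower barrier holds: the barrier in electronic energy at B3LYP-D3/TZVP in the gas phase (above the reactant as the data set optimised it on its own) on channel 1, 67.3 kcal/mol, is higher than that on channel 2, 42.0 kcal/mol. The calculation finds that the barrier in electronic energy at B3LYP-D3/TZVP in the gas phase (above the reactant as the data set optimised it on its own) of channel 2 lies 25.3 kcal/mol below that of channel 1. Within these limits, channel 2 is favoured over channel 1, of the channels that the data set holds from this reactant. On the size of the separation: the blind forecast of 10.0 kcal/mol for the gap by which channel 2 would lie below the other, both barriers taken in electronic energy at B3LYP-D3/TZVP in the gas phase (above the reactant as the data set optimised it on its own), came out 15.3 kcal/mol too small.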